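`[H]/[N:8]=[N+:1](/C(N)=[C-:7]/C)[CH2:3]C`

C3-C7 has to form and C3-N1 has to break, and you see both bonds in this reaction: `[H]/[N:8]=[N+:1](/C(N)=[C-:7]/C)[CH2:3]C>>[H]/[N:8]=[N:1]/C(N)=[C:7](/C)[CH2:3]C`. The steps classed with this one are steps that start from one molecule, taken from a public data set and computed anew; they share one pattern of bonds with it: a carbon-carbon bond forms and a carbon-nitrogen bond breaks. Of a structure only the changing bonds, and which of them have an atom in common, decide on membership; 10 non-hydrogen atoms is the largest member's size. What is the starting molecule? It is one neutral species with two formal charges: a plus on N1 and a minus on C7. N1 carries three groups. N8 stands on it by a double bond, and N8 bears one hydrogen. An ethyl group stands on it through its methylene carbon, C3. The third group is a carbon that bears an amino group and is joined by a double bond to C7. And C7? It bears that double bond, a methyl group and the minus charge, with no hydrogen on it. N1 and C7 are both joined to the carbon with the amino group. What happens to C3? This methylene carbon changes partner: C3-N1 breaks and C3-C7 forms. What is new in the product? C7 now bears the ethyl group beside its methyl group, and both formal charges are gone. N1 now has two neighbours, N8 and the carbon with the amino group. Both barriers are electronic energies in the gas phase, counted from the minimum at the reactant end of the path, on geometries from B3LYP-D3(BJ)/def2-SVP. The barrier of this step: 36.7 kcal/mol at B3LYP-D3(BJ)/def2-SVP; 39.0 kcal/mol at ωB97M-V/def2-TZVP; the move, +2.3 kcal/mol. Eight of ten of the 155 steps of its class computed alike show a move between -5.1 kcal/mol and +6.3 kcal/mol, with a median of +0.3 kcal/mol: this step lies inside that span. A small median move, +0.3 kcal/mol: the allowance is what to mind; what carries over to a next step computed alike is the barrier at B3LYP-D3(BJ)/def2-SVP plus the class's median, with an allowance of 6.0 kcal/mol, as an estimate of the barrier at ωB97M-V/def2-TZVP: the sum lay that near in eight of ten or more of the steps counted. If nothing is added, this step's barrier at B3LYP-D3(BJ)/def2-SVP is 2.3 kcal/mol off the one at ωB97M-V/def2-TZVP; the sum with the median, 37.0 kcal/mol, is 2.0 kcal/mol off, within the allowance. The 155 steps counted include this step.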